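`O=[C:8]1[CH:5]=[C:2](c2ccccc2)[C@@H:4]1C(F)(F)F>>O=[C:8]=[CH:5]/[C:2](c1ccccc1)=[CH:4]\C(F)(F)F`

`COC[C@H:4]1[C:8](=O)[CH:5]=[C:2]1c1ccccc1>>COC/[CH:4]=[C:2](/c1ccccc1)[CH:5]=[C:8]=O`

The pair shown is made of two reactions of a single class: each time, from left to right as drawn, an electrocyclic ring opening of a cyclobutenone to a vinylketene.

The trifluoromethyl member and the methoxymethyl member share the same core on each side of the arrow. On the left-hand side of each stands a four-membered carbon ring holding a ketone, a ring double bond and a phenyl group on one carbon of that double bond. Going round the ring by the labels, C8 is the carbonyl carbon, C5 bears one hydrogen, C2 bears the phenyl group, and C4 closes the ring back to C8. On the right-hand side of each the ring is gone, and an open chain stands in its place, with the oxygen on C8, then C5, C2 and C4 in a row.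

In both reactions the C8-C4 bond breaks. C8-C5 rises to a double bond. C2-C4 rises to a double bond. C5-C2 drops to a single bond.

The one thing changed from member to member is the group on C4. In the trifluoromethyl member that carbon carries a trifluoromethyl group. In the methoxymethyl member it carries a methoxymethyl group, attached through its methylene carbon. On both sides of both reactions the group sits directly on C4, an atom whose bonds change: on the left-hand side C4 is the ring carbon bonded to C8, and on the right-hand side it is the carbon at the end of the chain.

Lower means more negative or less positive, and a lower member is named only where the two differ by more than 1.0 kcal/mol; either member's reaction energy is a difference between the reactant and the product, each at its lowest located minimum: right-hand side less left-hand side; what is compared throughout is the reaction energy at B3LYP-D3(BJ)/def2-SVP in the gas phase; structures are not part of the comparison: reactants and products are those of B3LYP-D3(BJ)/def2-SVP, and so are the harmonic frequencies; the conditions behind a free energy are an ideal gas at 1 atm for each molecule, and 298.15 K.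

In electronic energy the reaction energy of the trifluoromethyl member is 0.9 kcal/mol and that of the methoxymethyl member 2.5 kcal/mol; the difference comes to 1.6 kcal/mol, and the lower value belongs to the trifluoromethyl member.

The trifluoromethyl member's reaction energy in free energy amounts to -1.1 kcal/mol, the methoxymethyl member's to 1.2 kcal/mol; the two differ by 2.3 kcal/mol, with the trifluoromethyl member the lower.

The methoxymethyl member's reaction energy less the trifluoromethyl member's equals the energy of an exchange on paper, in which the methoxymethyl member's reaction runs forwards and the trifluoromethyl member's backwards.

Between electronic energy and free energy the shifts in reaction energy are -2.0 kcal/mol for the trifluoromethyl member, -1.3 kcal/mol for the methoxymethyl member; the difference between the two changes by 0.7 kcal/mol, from +1.6 kcal/mol to +2.3 kcal/mol.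

Within the class (275 counted pairs from 256 reactions), the median shift of a reaction energy is 2.0 kcal/mol in size, the median change of a difference 0.5 kcal/mol; eight in ten differences change by 1.0 kcal/mol or less; of 198 pairs with a lower member in electronic energy, that member is still the lower in free energy in 188, the other one in none, and the call is too close in 10; this pair is one of the pairs counted for the class.

In the case of one more pair from this class, the difference in free energy can be put equal to the one in electronic energy, a rule that is off by 1.0 kcal/mol or less eight times out of ten; of the 198 ranked pairs the ranking survives in 188; single reaction energies are shifted at least twice as much, 2.0 kcal/mol against 0.5 kcal/mol in the median; the accuracy of the harmonic treatment is not what these counts test.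

This pair: a change of 0.7 kcal/mol in the difference, within the 1.0 kcal/mol that covers eight pairs in ten; the trifluoromethyl member stays the lower member, in electronic energy and in free energy.

How often such an estimate holds was counted on some computed cases of the class; for further cases it may hold less often.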